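Three bonds have to change in `Fc1c(F)c(F)c([C:3]#[CH:8])c(F)c1F.C[BH:2]C>>C[B:2](C)[C:3](c1c(F)c(F)c(F)c(F)c1F)=[CH2:8]`: C3-B2 and C8-H2 form, and B2-H2 breaks. The two partners on the left share no bond in the drawing. C3 carries the six-membered ring with its five fluorine atoms, and C8 is the terminal alkyne carbon, with one hydrogen of its own. Boron, B2, carries two methyl groups and H2. On the right, B2 sits on C3 with its two methyl groups still in place, while C3 keeps the ring. C8 now holds two hydrogen atoms, the former H2 and the one it had on the left. Boron has three neighbours on each side of the drawing: two methyl carbons and H2 on the left, two methyl carbons and C3 on the right. C3-C8 stands as a triple bond in the drawing of the alkyne and as a double bond in the drawing of the product. Four atoms take part in the bond changes, then: B2, H2, C3 and C8. Boron and H2 land on neighbouring carbons, so both new bonds sit on the same carbon-carbon unit. The ring and the two methyl groups carry no changing bond.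

The step drawn here, read from left to right, is a hydroboration of an alkyne by a free monomeric borane, boron and hydrogen adding to one side over four centres.

Two conventions are needed before the path can be followed. What follows is electronic energy at B3LYP-D3(BJ)/def2-SVP in the gas phase, with each barrier counted from the complex of the two partners, wherever nothing else is named. The charges are IAO charges and the bond orders are of Wiberg's kind, in the IAO basis.

The bonds to look at along the path are C3-B2, C8-H2 and B2-H2. The point at 24% of the stretch of the path in which the bonds change has an electronic energy at B3LYP-D3(BJ)/def2-SVP in the gas phase of 7.3 kcal/mol above the complex of the two partners, with 2.07 Å for C3-B2 (bond order 0.29), 2.07 Å for C8-H2 (0.04), 1.23 Å for B2-H2 (0.86). Where does the transition state lie? 41% of the stretch of the path in which the bonds change lies before the transition state. How high is the barrier? The calculation finds an 8.9 kcal/mol barrier at B3LYP-D3(BJ)/def2-SVP in the gas phase, in electronic energy, above the complex of the two partners. Beside it stands a 9.1 kcal/mol barrier at ωB97M-V/def2-TZVP//B3LYP-D3(BJ)/def2-SVP in the gas phase, in electronic energy, above the complex of the two partners. How far have the three bonds changed at the transition state? At the transition state the three forming and breaking bonds stand, on average, at 29% of their change in bond order; under 40% counts as early and over 60% as late, so it is early; the per cent of the stretch measures something else, the place on the way. Along the path the bonds change in one stage.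

Next, B2-H2 is the bond to look at, with C3-B2 and C8-H2 beside it. The point at 76% of the stretch of the path in which the bonds change has an electronic energy at B3LYP-D3(BJ)/def2-SVP in the gas phase of 12.9 kcal/mol below the complex of the two partners, with 1.57 Å for C3-B2 (bond order 0.85), 1.14 Å for C8-H2 (0.80), 1.75 Å for B2-H2 (0.13). At 76% of that stretch the path is not yet at its end: the energy there lies 35.6 kcal/mol above the minimum at the product end of the path. The step as a whole has a reaction energy of -48.5 kcal/mol at B3LYP-D3(BJ)/def2-SVP in the gas phase, in electronic energy, between the minima at the two ends of the path.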